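`C[C@H:1]1[CH:4]=[C:6](C=O)[CH2:2][C:5]1=[O:8]>>C/[CH:1]=[CH:4]/[C:6](C=O)=[CH2:2].[C-:5]#[O+:8]`

`C[C@@H:1]1[CH:4]=[C:6](c2ccccc2Cl)[CH2:2][C:5]1=[O:8]>>C/[CH:1]=[CH:4]/[C:6](c1ccccc1Cl)=[CH2:2].[C-:5]#[O+:8]`

Read from left to right, both reactions drawn here are of one class: each is a cheletropic loss of carbon monoxide from a cyclic ketone to a diene.

The formyl member and the 2-chlorophenyl member start from the same kind of molecule, a five-membered cyclic ketone. Going round the ring, C5 is the carbonyl carbon and carries O8, and C1 beside it carries a methyl group. C1 is bonded to C4, C4 is joined to C6 by the ring double bond, and C6 is bonded to the methylene carbon C2, which is bonded to C5. In both reactions two bonds break, C1-C5 and C2-C5, and no new bond forms between separate atoms. C5 leaves with O8 as carbon monoxide, and C5-O8 rises from a double to a triple bond. In the open chain of four carbons that remains, C4-C6 drops to a single bond, while C1-C4 and C6-C2 each rise to a double bond. The second product is therefore a diene, with the methyl group on C1 and a methylene end at C2. The one group that differs sits on C6: a formyl group in the formyl member, and a benzene ring with chlorine on the carbon next to its point of attachment in the 2-chlorophenyl member. C6 is on neither breaking bond, but it is bonded to C2, and its own two ring bonds change order.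

Both members' barriers are counted from the reactant at its lowest located minimum; no structure is optimised anew in the solvent model: the geometries are the gas-phase ones; which barrier is the lower is said only for gaps over 1.0 kcal/mol; all barriers here are electronic energies from one level, B3LYP-D3(BJ)/def2-SVP.

For the formyl member the barrier in the gas phase is 49.6 kcal/mol, for the 2-chlorophenyl member it is 52.1 kcal/mol; the formyl member's is the lower by 2.5 kcal/mol.

The barriers in a conductor-like polarizable continuum model of toluene are 50.6 kcal/mol for the formyl member and 53.0 kcal/mol for the 2-chlorophenyl member; between the two lies a gap of 2.4 kcal/mol, the formyl member being the lower.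

With the change of medium the formyl member's barrier moves by +1.0 kcal/mol and the 2-chlorophenyl member's by +0.9 kcal/mol; the 2-chlorophenyl member's barrier less the formyl member's makes a gap of +2.5 kcal/mol before the change and of +2.4 kcal/mol after, a move of 0.1 kcal/mol.

Across 320 counted pairs of 264 reactions in this class, the same change of medium moves a barrier by 1.1 kcal/mol in the median and a pair's gap by 0.1 kcal/mol, sizes without sign; eight of ten gaps move by 0.3 kcal/mol or less; among the 131 pairs with a called gap in the gas phase the order is the same in the conductor-like model of toluene for 122, the other way round for none and too close to call for 9; this pair is one of those counted.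

Turning to a further pair of the class, take the gap in the gas phase as the estimate of the gap in the conductor-like model of toluene, usually to within 0.3 kcal/mol; the barriers themselves move at least twice as far: 1.1 kcal/mol in the median against 0.1 kcal/mol; how true the continuum model is lies outside these numbers.

For this pair the gap's move is 0.1 kcal/mol: within the 0.3 kcal/mol of eight in ten; and the order stands: the lower barrier is the formyl member's in the gas phase and in the conductor-like model of toluene.

How often such an estimate holds was counted on some computed cases of the class; for further cases it may hold less often.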